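Look at this step the way the forecaster did, with nothing in front of you but the structures: `C[C@@H]1[C@H](C(OCC)=O)N=C(c2c[cH:6][c:5]([cH:2][c:10]2[O:7][C:1](C)([CH:11]=[CH2:3])C)Br)O1>>[O:7]=[C:10]1C(=C[CH:6]=[C:5](Br)[C@H:2]1[CH2:3][CH:11]=[C:1](C)C)C1=N[C@@H](C(=O)OCC)[C@H](O1)C`. What comes to mind at first sight? The forecaster thought of the class of the step. As drawn, the step is a Claisen shift of an allyl aryl ether. You can read the drawn change yourself: C1-O7 breaks and C3-C2 forms. In the product O7 is a carbonyl oxygen on C10, and C2 carries a hydrogen and the new chain.

What did the forecaster make of the two methyl groups on C1? It reasoned that they made C1 a tertiary and allylically stabilised centre. It thought the C1-O7 bond would be weak. It expected that bond to stretch far ahead of the forming bond. It pictured positive charge building on the allyl fragment and negative charge building on the phenoxy oxygen. It reasoned that the new trisubstituted double bond would be more stable. The forecaster concluded that the barrier would sit below that of the parent allyl aryl ether.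

And the transition state? The forecaster expected both partial bonds to be long. It thought the tertiary centre would leave C1-O7 well stretched. It expected C3-C2 to be slightly longer because bonding to the ring carbon should stay behind the cleavage.

Now to the calculation. Behind structures and energies stands the neural network potential OrbMol v2. Gas-phase electronic energy is meant, measured from the minimum on the reactant side.

How high is the step, then? The climb comes out as a barrier of 31.6 kcal/mol: the blind forecast of 30.0 kcal/mol for the barrier was 1.6 kcal/mol too low. And the two sides of the step? Set them against each other and you have a reaction energy that comes to 8.4 kcal/mol between the path's two minima. A single starting conformer underlies the barrier.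

Next, the saddle point itself. GFN2-xTB gave the Wiberg bond orders. Around C2 you read a bond order of 1.17 for C10-C2 at the transition state, a bond order of 1.27 for C2-C5 and a bond order of 1.52 for C5-C6. What about the oxygen side? There you see a bond order of 1.48 for O7-C10. In the allyl unit you find a bond order of 1.40 for C11-C1 and a bond order of 1.49 for C3-C11. And the two bonds that the step is about? You have a bond order of 0.33 for C3-C2 and a bond order of 0.24 for C1-O7.

How long are those two? Take the bond that breaks. You find C1-O7 at 1.46 Å at the reactant end of the path. Next to that stands C1-O7 measuring 2.16 Å in the transition state. The guess of 2.35 Å for C1-O7 proved 0.19 Å too long.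

Now the bond that forms. Here you have C3-C2 at 1.57 Å at the end of the path, and beside it C3-C2 measuring 2.18 Å in the transition structure. The forecast of 2.40 Å for C3-C2 turned out 0.22 Å too long. The potential aims to copy ωB97M-V in def2-TZVPD. A correction fitted to DFT on similar steps lowered the energy of the saddle point by three tenths of a kcal/mol.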